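How much of the new carbon-oxygen bond exists at the top of the climb? Let us put the step on the board: `c1ccc([C:5]#[N+:7][N-:3][C:4](c2ccncc2)=[O:8])cc1>>c1ccc(-[c:5]2[o:8][c:4](-c3ccncc3)[n:3][n:7]2)cc1`. The step drawn here, read from left to right, is a ring closure of an N-acyl nitrile imine to a 1,3,4-oxadiazole.

We start on the left. C5 carries the phenyl group and is triply bonded to N7, which bears a formal positive charge. N3 bears a formal negative charge and is joined to C4, and C4 carries the pyridyl ring and a double bond to O8. The right side has a five-membered ring with one oxygen and two nitrogens. Reading round that ring, we meet C5, O8, C4, N3 and N7.

One bond forms: C5-O8 closes the ring. Other bonds change as well. C4-O8 drops to a single bond, N3-C4 rises to a double bond, and C5-N7 is drawn triple on the left and double on the right. What, then, do we ask of the saddle point? How far apart are the two atoms that meet, what orders do these bonds carry, and what happens to the charges on C5 and O8?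

Bond orders are Wiberg bond orders in the IAO basis and charges are IAO charges, at B3LYP-D3(BJ)/def2-SVP. The optimised transition state has a C5-O8 distance of 2.30 Å at the transition state, and the closed ring has a C5-O8 distance of 1.36 Å at the product end of the path. At the saddle point, the new bond carries a C5-O8 bond order of 0.21 at the transition state, and C5-O8 stands at 16% of its change in bond order. Its neighbours show a C4-O8 bond order of 1.59, an N3-C4 bond order of 1.23 and a C5-N7 bond order of 2.21. The transition state is early, and the path has a single stage.

Now the two atoms that meet. The calculation places 0.11 e on C5 at the reactant end of the path and 0.20 e on C5 at the transition state. The oxygen partner has -0.48 e on O8 at the reactant end of the path and -0.47 e on O8 at the transition state.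

How high is the climb, and where does the step end? What follows is electronic energy at ωB97M-V/def2-TZVP on geometries from B3LYP-D3(BJ)/def2-SVP in the gas phase wherever nothing else is named, with each barrier counted from the reactant at its lowest located minimum. The calculation arrives at a barrier in electronic energy above the reactant at its lowest located minimum at ωB97M-V/def2-TZVP//B3LYP-D3(BJ)/def2-SVP in the gas phase that comes to 5.3 kcal/mol. The step closes with a reaction energy of -40.1 kcal/mol in electronic energy between the separate, relaxed molecules of the two sides at ωB97M-V/def2-TZVP//B3LYP-D3(BJ)/def2-SVP in the gas phase.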